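Take the step as drawn, `C/[N+:4]([CH2-:7])=[CH:8]/C.C/[CH:3]=[CH:6]/OC(F)(F)F>>C[N:4]1[CH2:7][C@H:3](C)[C@@H:6](OC(F)(F)F)[C@H:8]1C`, and read the groups off the reacting atoms. N4 carries a methyl group, C8 carries a methyl group, and C7 is a methylene end. On the other molecule, C3 carries a methyl group, and C6 carries an oxygen bearing a trifluoromethyl group. As drawn, from left to right, this step is a 1,3-dipolar cycloaddition of an azomethine ylide to an alkene. C8-C6 and C7-C3 form, while C6-C3 and C8-N4 each drop to a single bond. The product holds a ring of five atoms. The transition state in the calculation is endo, with methyl as the reference group.

How high is the barrier of this step? Which kind of energy do you quote, and from which zero do you count? The setting, unless another is named: electronic energy, ωB97M-V/def2-TZVP//B3LYP-D3(BJ)/def2-SVP, the gas phase, with a barrier measured from the separated molecules. In the calculation the step carries a barrier of 3.7 kcal/mol at ωB97M-V/def2-TZVP//B3LYP-D3(BJ)/def2-SVP in the gas phase, in electronic energy, above the separated molecules.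

Now walk along the kinds of energy. Zero-point energy comes in next, and the saddle point stands at a barrier of 5.8 kcal/mol at ωB97M-V/def2-TZVP//B3LYP-D3(BJ)/def2-SVP in the gas phase, in electronic energy with zero-point energy, above the separated molecules. What is the enthalpy of activation? It is the difference in enthalpy between the transition state and the starting point of the count. Here you have a barrier of 4.9 kcal/mol at ωB97M-V/def2-TZVP//B3LYP-D3(BJ)/def2-SVP in the gas phase, in enthalpy, above the separated molecules. And free energy? You reach a barrier of 19.5 kcal/mol at ωB97M-V/def2-TZVP//B3LYP-D3(BJ)/def2-SVP in the gas phase, in free energy (harmonic, 1 atm), above the separated molecules. With the low modes treated, you read a barrier of 19.8 kcal/mol at ωB97M-V/def2-TZVP//B3LYP-D3(BJ)/def2-SVP in the gas phase, in free energy (low modes after Grimme, 1 atm), above the separated molecules. The standard state comes next. The harmonic route gives a barrier of 17.6 kcal/mol at ωB97M-V/def2-TZVP//B3LYP-D3(BJ)/def2-SVP in the gas phase, in free energy (harmonic, 1 M), above the separated molecules. The low-mode route gives a barrier of 17.9 kcal/mol at ωB97M-V/def2-TZVP//B3LYP-D3(BJ)/def2-SVP in the gas phase, in free energy (low modes after Grimme, 1 M), above the separated molecules.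

Now move your zero: what if the two partners have already met? That start carries a barrier of 9.1 kcal/mol at ωB97M-V/def2-TZVP//B3LYP-D3(BJ)/def2-SVP in the gas phase, in electronic energy, above the complex of the two partners. Its free-energy counterpart is a barrier of 12.8 kcal/mol at ωB97M-V/def2-TZVP//B3LYP-D3(BJ)/def2-SVP in the gas phase, in free energy (harmonic, 1 atm), above the complex of the two partners. How far apart do the two zeros lie? Counted from the complex of the two partners the barrier in electronic energy at B3LYP-D3(BJ)/def2-SVP in the gas phase is 7.3 kcal/mol higher than counted from the separated molecules. One caution: in a basis of this size each partner borrows the other's basis functions once the two are close, which lowers the complex and the transition state by a few kcal/mol against the separated molecules (basis-set superposition).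

Where does the step lead? The calculation gives a -67.6 kcal/mol reaction energy at ωB97M-V/def2-TZVP//B3LYP-D3(BJ)/def2-SVP in the gas phase, in electronic energy, between the minima at the two ends of the path. The step also has a -61.5 kcal/mol reaction energy at B3LYP-D3(BJ)/def2-SVP in the gas phase, in electronic energy, between the minima at the two ends of the path.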